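`CO/[CH:3]=[CH:5]/[CH:2]=[CH2:8].N#C[CH:4]=[CH2:6]`

Let us walk through this one at the board, and you keep your eye on the atom labels. Two bonds have to be made: C8-C4 forms and C3-C6 forms. Nothing is broken outright, but the double bonds pay for it. C8-C2 drops to a single bond, C5-C3 drops to a single bond, and C4-C6 drops to a single bond, while C2-C5 in the middle of the four-carbon chain rises to a double bond.

Who are the players? The diene is `CO/[CH:3]=[CH:5]/[CH:2]=[CH2:8]`, with its methoxy group on C3 and a plain methylene end at C8. Its partner is `N#C[CH:4]=[CH2:6]`, where C4 carries the cyano group and C6 is the methylene end. Follow the pairing: the unsubstituted end C8 meets the cyano-bearing C4, and the methoxy-bearing C3 meets C6. What comes out is `CO[C@H:3]1[CH:5]=[CH:2][CH2:8][C@H:4](C#N)[CH2:6]1`. At the saddle point the reacting atoms form a ring of six atoms, and the approach is exo.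

Now, where do the structures come from? The saddle point and the minima on both sides of it were optimised once only, and every other method was then applied to those geometries as they stand. Before you write down any energy, fix the convention: unless something else is named, an energy here is an electronic energy at B3LYP-D3(BJ)/def2-SVP in the gas phase, and a barrier is counted from the separated molecules.

So here is what you want to ask. How high is the barrier at the geometry's own level? What does each of the other methods make of the same saddle point? And by how much does the number move when you trade one method for another?

Start at home, where the calculation gives a barrier of 14.7 kcal/mol in electronic energy above the separated molecules at B3LYP-D3(BJ)/def2-SVP in the gas phase. Keep the basis set and change the functional, and the calculation gives a barrier of 12.7 kcal/mol in electronic energy above the separated molecules at PBE0-D3(BJ)/def2-SVP//B3LYP-D3(BJ)/def2-SVP in the gas phase. Change the functional again, and it gives a barrier of 18.7 kcal/mol in electronic energy above the separated molecules at ωB97X-D/def2-SVP//B3LYP-D3(BJ)/def2-SVP in the gas phase. What happens with that functional in the other basis set? The calculation gives a barrier of 21.4 kcal/mol in electronic energy above the separated molecules at ωB97X-D/def2-TZVP//B3LYP-D3(BJ)/def2-SVP in the gas phase. One method is left, and there the calculation gives a barrier of 19.7 kcal/mol in electronic energy above the separated molecules at M06-2X/def2-TZVP//B3LYP-D3(BJ)/def2-SVP in the gas phase.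

And the reaction energy, at home? The calculation gives a reaction energy of -40.3 kcal/mol in electronic energy between the separate, relaxed molecules of the two sides at B3LYP-D3(BJ)/def2-SVP in the gas phase.

Now take the shifts against the geometry's own level, in the same order of methods. According to the calculation, going from B3LYP-D3(BJ)/def2-SVP to PBE0-D3(BJ)/def2-SVP//B3LYP-D3(BJ)/def2-SVP, in electronic energy in the gas phase, lowers the barrier, counted from the separated molecules, by 2.0 kcal/mol. Next in line, going from B3LYP-D3(BJ)/def2-SVP to ωB97X-D/def2-SVP//B3LYP-D3(BJ)/def2-SVP, in electronic energy in the gas phase, raises the barrier, counted from the separated molecules, by 4.0 kcal/mol. For the same functional in the other basis set, going from B3LYP-D3(BJ)/def2-SVP to ωB97X-D/def2-TZVP//B3LYP-D3(BJ)/def2-SVP, in electronic energy in the gas phase, raises the barrier, counted from the separated molecules, by 6.7 kcal/mol. And for the remaining method, going from B3LYP-D3(BJ)/def2-SVP to M06-2X/def2-TZVP//B3LYP-D3(BJ)/def2-SVP, in electronic energy in the gas phase, raises the barrier, counted from the separated molecules, by 5.0 kcal/mol.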